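The ring of six reacting atoms at the transition state of `CC[C:2](=[CH2:8])[CH:9]=[O:3].C1C[CH:6]=[CH:4]O1>>CC[C:2]1=[CH:9][O:3][C@@H:6]2CCO[C@@H:4]2[CH2:8]1` is made up of C8, C2, C9 and O3 from the aldehyde and C4 and C6 from the cyclic alkene, and this transition state is endo. The aldehyde, `[CH2:8]=[C:2]([CH:9]=[O:3])CC`, has its carbonyl carbon C9 joined to C2, and C2 carries an ethyl group and a double bond to the methylene end C8. The atoms C8, C2, C9 and O3 thus form a chain of four, with a double bond at each end and a single bond in the middle. The cyclic alkene, `[CH:6]1=[CH:4]OCC1`, is a five-membered ring with one oxygen and one double bond, between C4 and C6. C4 is the alkene carbon bonded to the ring oxygen, and C6 is bonded to a ring methylene group. The two ends of the chain, C8 and O3, are the atoms that meet the two alkene carbons. The product as drawn carries one pairing: C8 joins C4, and O3 joins C6. C8-C4 forms and O3-C6 forms, and these are the two new bonds of the step. C8-C2, C9-O3 and C4-C6 each drop to a single bond, and C2-C9 rises to a double bond. Each of C4 and C6 thus ends up bonded to one oxygen: C4 keeps the ring oxygen, and C6 takes O3. The product, `CC[C:2]1=[CH:9][O:3][C@@H:6]2CCO[C@@H:4]2[CH2:8]1`, is bicyclic: a six-membered ring of C2, C9, O3, C6, C4 and C8 shares its edge between C4 and C6 with the five-membered ring. The ethyl group stays on C2, and C4 and C6 are now stereocentres, each with one hydrogen. No structure was relaxed in a solvent: each number there rests on single points at the gas-phase geometries and is set against the gas phase; energies are electronic, at B3LYP-D3(BJ)/def2-SVP, the barrier counted from the complex of the two partners; 0.5 kcal/mol or less counts as about the same. The calculation gives a barrier of 26.3 kcal/mol in the gas phase. For acetonitrile, the conductor-like model lowers the barrier by 0.5 kcal/mol; SMD lowers it by 0.5 kcal/mol: both count as about the same as in the gas phase. For toluene, the conductor-like model lowers the barrier by 0.3 kcal/mol; SMD lowers it by 0.3 kcal/mol: both count as about the same as in the gas phase. In the conductor-like model the barrier comes out about the same in acetonitrile and in toluene: 0.2 kcal/mol apart. By charge is meant the IAO charge. The labelled atoms are, as drawn, C8, C2, C9 and O3 of the aldehyde and C4 and C6 of the cyclic alkene; at them C8-C4 and O3-C6 form, C2-C9 rises to a double bond, and C8-C2, C9-O3 and C4-C6 drop to single bonds. The labelled atoms bear 0.25 e less charge, whatever its sign, at the transition state than at the reactant end of the path. Of every 100 steps computed alike whose labelled atoms bear over 0.10 e less charge, signs aside, at the transition state, acetonitrile in the conductor-like model lowers the barrier in 31, leaves it about the same in 36 and raises it in 33: this step is one of the 36 with about the same barrier; in SMD acetonitrile leaves this step's barrier about the same.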